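When people quote the barrier of a reaction like this one, which number do they actually mean, and from where is it counted?

Good question, so let us go through it patiently. In `C[C:7](=[CH2:6])[C:4](F)=[CH2:2].CCOC[CH:9]=[O:1]>>CCOC[C@H:9]1[CH2:6][C:7](C)=[C:4](F)[CH2:2][O:1]1`, the bonds to be made are C6-C9 and C2-O1. C9-O1 drops to a single bond, C4-C2 drops to a single bond, C6-C7 drops to a single bond, and C7-C4 rises to a double bond. Reading the product, C9, C6, C7, C4, C2 and O1 close into a ring of six atoms, with the ethoxymethyl side chain on C9, the fluorine on C4 and the methyl group on C7. The step drawn here, read from left to right, is a hetero-Diels-Alder reaction of a diene with a heterodienophile. The calculated transition state is endo, and the reacting atoms form a ring of six atoms there.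

Three things are open. How high does the saddle point stand? Above which starting point is that height taken? And how does the figure move when the geometries stay and the method changes?

Let us fix our terms: unless something else is named, barriers are counted from the separated molecules and given in electronic energy, in the gas phase, at ωB97M-V/def2-TZVP//B3LYP-D3(BJ)/def2-SVP. With those terms, the calculation assigns the step a 25.2 kcal/mol barrier in electronic energy above the separated molecules at ωB97M-V/def2-TZVP//B3LYP-D3(BJ)/def2-SVP in the gas phase.

Now the starting point. The two partners also form a complex, and that complex is a minimum of its own at the reactant end of the path. Taking it as the zero, the same saddle point carries a 27.8 kcal/mol barrier in electronic energy above the complex of the two partners at ωB97M-V/def2-TZVP//B3LYP-D3(BJ)/def2-SVP in the gas phase. The distance between the two zeros can also be read with the method that produced the geometries. Counted from the complex of the two partners the barrier in electronic energy at B3LYP-D3(BJ)/def2-SVP in the gas phase is 5.7 kcal/mol higher than counted from the separated molecules. Keep basis-set superposition in mind: with a double-zeta basis, partners that sit close use each other's basis functions, so the complex and the saddle point both come out a few kcal/mol too low relative to the separated molecules.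

Now keep the zero at the separated molecules, keep the structures, and change only the method. Keeping the structures of the saddle point and of the minima on both sides as B3LYP-D3(BJ)/def2-SVP gave them, the barrier in electronic energy above the separated molecules in the gas phase is 18.4 kcal/mol at B3LYP-D3(BJ)/def2-SVP, 21.0 kcal/mol at M06-2X/6-31G(d), 21.6 kcal/mol at ωB97X-D/def2-SVP, 25.9 kcal/mol at ωB97X-D/def2-TZVP and 25.2 kcal/mol at ωB97M-V/def2-TZVP. Each of these can be held against the method that made the geometries. Taking the methods in turn, going from B3LYP-D3(BJ)/def2-SVP to M06-2X/6-31G(d)//B3LYP-D3(BJ)/def2-SVP, in electronic energy in the gas phase, raises the barrier, counted from the separated molecules, by 2.6 kcal/mol. For the next one, going from B3LYP-D3(BJ)/def2-SVP to ωB97X-D/def2-SVP//B3LYP-D3(BJ)/def2-SVP, in electronic energy in the gas phase, raises the barrier, counted from the separated molecules, by 3.2 kcal/mol. In the third comparison, going from B3LYP-D3(BJ)/def2-SVP to ωB97X-D/def2-TZVP//B3LYP-D3(BJ)/def2-SVP, in electronic energy in the gas phase, raises the barrier, counted from the separated molecules, by 7.5 kcal/mol.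

Where does the step lead? The path ends at `CCOC[C@H]1CC(C)=C(F)CO1`. The step has a reaction energy of -21.3 kcal/mol in electronic energy between the minima at the two ends of the path at B3LYP-D3(BJ)/def2-SVP in the gas phase. It also has a reaction energy of -23.1 kcal/mol in electronic energy between the minima at the two ends of the path at ωB97M-V/def2-TZVP//B3LYP-D3(BJ)/def2-SVP in the gas phase.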